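Which bonds are made and which are broken in `O=c1o[cH:9][cH:1][cH:2][cH:6]1.C[C:4](c1ccc(F)cc1)=[CH2:5]>>C[C@@:4]1(c2ccc(F)cc2)[C@H:6]2C(=O)O[C@H:9]([CH:1]=[CH:2]2)[CH2:5]1`, and what barrier does the calculation give for this step? The step drawn here, read from left to right, is a Diels-Alder reaction of a 2-pyrone with an alkene. C6-C4 and C9-C5 have to be made: these two new bonds join the pyrone to the alkene. No bond has to be broken outright. C6-C2, C1-C9 and C4-C5 each drop to a single bond, and C2-C1 rises to a double bond.

One partner is the pyrone `O=c1[cH:6][cH:2][cH:1][cH:9]o1`, a six-membered ring of five carbons and one oxygen. The ring oxygen is bonded to C9 and to the carbonyl carbon of the ester group, and that carbonyl carbon is bonded to C6. C1-C9 and C6-C2 are drawn as double bonds, and C2-C1 is drawn as a single bond between them. C9, C1, C2 and C6 each bear one hydrogen. C6 and C9 stand opposite each other in the ring.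

The other partner is the alkene `[CH2:5]=[C:4](C)c1ccc(F)cc1`, with C4-C5 as its double bond. C4 bears a methyl group and a para-fluorophenyl group, and C5 is a methylene end with two hydrogens. The new bonds link C6, beside the carbonyl carbon, to the substituted carbon C4, and C9, beside the ring oxygen, to the methylene end C5.

The product `C[C@:4]1(c2ccc(F)cc2)[CH2:5][C@H:9]2[CH:1]=[CH:2][C@@H:6]1C(=O)O2` is bicyclic. Its new six-membered carbocycle runs through C4, C6, C2, C1, C9 and C5, and the ester group bridges C6 and C9. C4 now bears four carbon substituents, and C6 and C9 each keep one hydrogen.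

Both barriers are electronic energies in the gas phase, counted from the separated molecules, on geometries from B3LYP-D3(BJ)/def2-SVP. From B3LYP-D3(BJ)/def2-SVP to B3LYP-D3(BJ)/def2-TZVP this step's barrier goes from 13.6 kcal/mol to 17.8 kcal/mol: by +4.2 kcal/mol. Among the 36 steps of its class computed alike the median move is +4.8 kcal/mol; between +3.5 kcal/mol and +6.1 kcal/mol lie eight of ten: this step lies inside that span. A next step of this class computed alike: its barrier at B3LYP-D3(BJ)/def2-SVP plus the class's median, give or take 1.3 kcal/mol, is what to expect at B3LYP-D3(BJ)/def2-TZVP: it held in eight of ten or more of these steps. For this step too the sum came within the allowance: 18.4 kcal/mol, 0.6 kcal/mol from its barrier at B3LYP-D3(BJ)/def2-TZVP; taken as it is, the barrier at B3LYP-D3(BJ)/def2-SVP misses that at B3LYP-D3(BJ)/def2-TZVP by 4.2 kcal/mol; this step is one of the 36 steps counted.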